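Look at the two drawn rings, `CCC(=O)[C:9]1=[CH:2][CH:7]=[CH:1][C@H:6]1[SiH3:4]` and `CO[C:9]1=[CH:2][CH:7]=[CH:1][C@@H:6]1[SiH3:4]`. Each is a five-membered carbon ring with a silyl group on the saturated carbon C6. Right next to C6 stands C9, a ring carbon joined to C2 by a double bond. That is where the two members part: one carries a propanoyl group on C9, the other a methoxy group.

What has to happen? Silicon moves from one ring carbon to its neighbour: Si4-C9 forms and Si4-C6 breaks. C6-C1 and C2-C7 rise to double bonds, while C9-C2 and C7-C1 drop to single bonds. So the varied group sits on an atom that gains a bond.

What would you expect from the structures alone? The forecaster pictured a partly positive silicon bridging C6 and C9 and an anion-like ring. The forecaster reasoned that the carbonyl on C9 would draw that charge out of the ring, and that the methoxy oxygen would push density into it. The forecaster concluded that the propanoyl member would have the lower barrier, and it guessed a size for the gap.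

Barriers are counted from the reactant at its lowest located minimum; unless something else is named they are given in electronic energy, in the gas phase, at ωB97M-V/def2-TZVP//B3LYP-D3(BJ)/def2-SVP. The blind forecast that the propanoyl member would have the lower barrier holds: the barrier in electronic energy above the reactant at its lowest located minimum at ωB97M-V/def2-TZVP//B3LYP-D3(BJ)/def2-SVP in the gas phase for the propanoyl member, 14.0 kcal/mol, is lower than that for the methoxy member, 19.3 kcal/mol. As for the size, the blind forecast of 2.5 kcal/mol for the gap by which the propanoyl member would lie below the other, both barriers taken in electronic energy above the reactant at its lowest located minimum at ωB97M-V/def2-TZVP//B3LYP-D3(BJ)/def2-SVP in the gas phase, came out 2.8 kcal/mol too small. Swap the group on C9 in the calculation and the barrier in electronic energy above the reactant at its lowest located minimum at ωB97M-V/def2-TZVP//B3LYP-D3(BJ)/def2-SVP in the gas phase of the propanoyl member lies 5.3 kcal/mol below that of the methoxy member.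

Now go to the transition states. Charges are IAO charges and bond orders are Wiberg bond orders in the IAO basis, at B3LYP-D3(BJ)/def2-SVP. What does C9 carry there? The charge on C9 at the transition state of the methoxy member, 0.09 e, is more positive than that at the transition state of the propanoyl member, -0.17 e. And the migrating silicon? The charge on Si4 at the transition state of the methoxy member, 0.67 e, is more negative than that at the transition state of the propanoyl member, 0.71 e.

How far have the two bonds to silicon come? Take the propanoyl member: at the transition state of the propanoyl member, Si4-C6 and Si4-C9 are about equally far along, and the two forming and breaking bonds have made 55% of their change in bond order on average at the transition state of the propanoyl member. The transition state of the propanoyl member is central. Turn to the methoxy member, where the two forming and breaking bonds have made 60% of their change in bond order on average at the transition state of the methoxy member. The transition state of the methoxy member is late. What of the atom that silicon leaves? The two members are about the same in the charge on C6 and the synchronicity, all at the transition state.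

Where does the step end? In both products C9 holds silicon and the varied group at once. Compare the two ends of the step: the reaction energy in electronic energy between the separate, relaxed molecules of the two sides at ωB97M-V/def2-TZVP//B3LYP-D3(BJ)/def2-SVP in the gas phase for the propanoyl member, 4.4 kcal/mol, is lower than that for the methoxy member, 14.1 kcal/mol.

Finally, go back to the method that supplied the geometries: the barrier in electronic energy above the reactant at its lowest located minimum at B3LYP-D3(BJ)/def2-SVP in the gas phase for the methoxy member, 20.9 kcal/mol, is higher than that for the propanoyl member, 16.8 kcal/mol.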